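Which bonds have to be made and broken in `C[Se@@:9]([CH2:5][C:7](c1ccccc1F)=[CH2:6])=[O:4]>>C[Se:9][O:4][CH2:6][C:7](c1ccccc1F)=[CH2:5]`?

Start with these: C6-O4 forms and C5-Se9 breaks. As drawn, from left to right, this step is a [2,3]-sigmatropic rearrangement of an allylic sulfoxide or selenoxide (the Mislow-Evans type). Let us take the molecules in turn. The reactant, `[CH2:6]=[C:7]([CH2:5][Se@:9](C)=[O:4])c1ccccc1F`, is a selenoxide: Se9 carries a methyl group, the methylene carbon C5 and O4, which is drawn double-bonded to it, and the drawing gives Se9 a defined configuration. C5 is joined to C7, and C7 carries a double bond to the terminal methylene carbon C6. C7 also bears a phenyl ring with a fluorine on the ring carbon next to the point of attachment. The product, `[CH2:5]=[C:7]([CH2:6][O:4][Se:9]C)c1ccccc1F`, has O4 bonded to both Se9 and C6, and Se9 has two neighbours, O4 and the methyl carbon, with no configuration drawn. In the same step, C7-C5 rises to a double bond, C6-C7 drops to a single bond, and Se9-O4 drops to a single bond. At the saddle point the reacting atoms O4, Se9, C5, C7 and C6 form a ring of five atoms.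

The structures are the gas-phase ones throughout, and a solvent model is laid on them in single-point calculations; the zero of every barrier is the reactant at its lowest located minimum; one level serves throughout, B3LYP-D3(BJ)/def2-SVP, and the energies are electronic. This step has a barrier of 11.2 kcal/mol in the gas phase and one of 12.3 kcal/mol in a conductor-like polarizable continuum model of toluene: the change of medium shifts the barrier by +1.1 kcal/mol. In the class as counted, 157 steps, the barrier shifts by a median of +1.5 kcal/mol, in eight of ten steps by +1.0 kcal/mol to +1.8 kcal/mol; this step belongs to those counted and lies within that span. As for a further step of this class, to get the barrier in the conductor-like model of toluene, add 1.5 kcal/mol to the one in the gas phase; the margin that goes with the estimate is 0.5 kcal/mol, the span's greatest distance from the median; the margin speaks of the shift alone and leaves open whether the continuum model is right. Worked through for this step, 11.2 kcal/mol plus 1.5 kcal/mol equals 12.7 kcal/mol; in the conductor-like model of toluene the calculation finds 12.3 kcal/mol, and that leaves 0.4 kcal/mol, inside the margin; without the 1.5 kcal/mol of the rule the gap is 1.1 kcal/mol.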